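`C[C@@H:7]1[CH2:6][C:1](CC#N)=[N:8]1>>C/[CH:7]=[N:8]/[C:1](CC#N)=[CH2:6]`

`C[C:1]1=[N:8][C@H:7](C)[CH2:6]1>>C[C:1](/[N:8]=[CH:7]/C)=[CH2:6]`

The two reactions drawn here belong to one class: read from left to right, each is a four-electron ring opening of a 1-azetine.

One group separates the two structures: C1 bears a cyanomethyl group in the cyanomethyl member and a methyl group in the methyl member. Each reactant is a four-membered ring with one nitrogen in it. In both members, N8 is double-bonded to C1, C6 is a ring methylene, and C7 carries a methyl group and a hydrogen. The bond changes are the same in both. C6-C7 breaks, and that opens the ring. C6-C1 rises to a double bond, N8-C7 rises to a double bond, and C1-N8 drops to a single bond. The changed group sits on C1, which is bonded directly to C6, one end of the breaking bond. In the cyanomethyl member, a methylene links C1 to the cyano group. Each product is an open chain running C6, C1, N8, C7, with the changed group on C1 and a methyl group on C7.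

The numbers compared are barriers at B3LYP-D3(BJ)/def2-SVP in the gas phase; two barriers that lie 1.0 kcal/mol or less apart count as too close to call; one set of geometries, from B3LYP-D3(BJ)/def2-SVP, serves both kinds of energy, and the harmonic frequencies come from there too; for either member a barrier is the height above the reactant at its lowest located minimum; a free energy here means 298.15 K and an ideal gas at 1 atm for every molecule.

For the cyanomethyl member the barrier in electronic energy is 32.1 kcal/mol, for the methyl member it is 33.3 kcal/mol; the gap is 1.2 kcal/mol, and the lower barrier is the cyanomethyl member's.

In free energy, the cyanomethyl member has a barrier of 29.6 kcal/mol and the methyl member one of 30.7 kcal/mol, a gap of 1.1 kcal/mol with the cyanomethyl member as the lower.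

Going from electronic energy to free energy, the barrier of the cyanomethyl member moves by -2.5 kcal/mol, that of the methyl member by -2.6 kcal/mol; with its sign, as the methyl member's barrier less the cyanomethyl member's, the gap reads +1.2 kcal/mol and then +1.1 kcal/mol: a move of 0.1 kcal/mol.

Among 399 counted pairs that 336 reactions of the class form, a gap moves by 0.3 kcal/mol in the median where a barrier moves by 1.6 kcal/mol (sizes alone), and by 0.7 kcal/mol or less in eight pairs of ten; of the 266 pairs whose gap is called in electronic energy, the order is kept in free energy by 251, turned round by none and too close to call for 15; this pair is one of those counted.

As for a further pair of this class, the gap in electronic energy carries over to free energy as it is, within 0.7 kcal/mol in eight cases of ten; the barriers themselves move at least twice as far: 1.6 kcal/mol in the median against 0.3 kcal/mol; what is counted is how the change of the kind of energy carries through a pair, not the error of the harmonic treatment.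

This pair's own move of the gap, 0.1 kcal/mol, lies within the 0.7 kcal/mol of eight in ten; the cyanomethyl member has the lower barrier in electronic energy and in free energy alike: the order holds.

How often such an estimate holds was counted on some computed cases of the class; for further cases it may hold less often.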